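`N#C/[CH:3]=[CH:1]/[CH:5]=[CH2:4].COC(=O)[CH:2]=[CH2:8]`

I start with the ring of atoms in which the bonds change. Going round it I meet C4, C5, C1, C3, C8 and C2, and then C4 again. At the saddle point these reacting atoms form a ring of six, in the endo arrangement, with the diene s-cis.

I take the two molecules apart. The diene is `N#C/[CH:3]=[CH:1]/[CH:5]=[CH2:4]`. Its chain runs C4, C5, C1, C3, and C3 bears the cyano group. C4 is the free methylene end. The alkene is `COC(=O)[CH:2]=[CH2:8]`. C2 bears the ester group, and C8 is its methylene end.

Now the bonds. C4-C2 forms. C3-C8 forms. That is two new bonds, one at each end of the diene. C4-C5 drops to a single bond. C1-C3 drops to a single bond. C2-C8 drops to a single bond. C5-C1 rises to a double bond. I check this against the product, `COC(=O)[C@@H:2]1[CH2:4][CH:5]=[CH:1][C@H:3](C#N)[CH2:8]1`. The cyclohexene there keeps one double bond, the cyano group stays on C3 and the ester group stays on C2. Good, the bookkeeping closes.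

Next I need energies, and for that a convention: unless something else is named, an energy here is an electronic energy at B3LYP-D3(BJ)/def2-SVP in the gas phase, and a barrier is counted from the separated molecules. The geometries were optimised at B3LYP-D3(BJ)/def2-SVP, and every other level named below is a single point on those structures.

How high is the barrier at the geometry's own level? What do the other levels make of it? And what is the reaction energy?

I begin at home, where the calculation gives an 11.4 kcal/mol barrier in electronic energy above the separated molecules at B3LYP-D3(BJ)/def2-SVP in the gas phase. The product side comes with a -40.9 kcal/mol reaction energy in electronic energy between the separate, relaxed molecules of the two sides at B3LYP-D3(BJ)/def2-SVP in the gas phase.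

I change the basis set and keep the rest. The single points yield a 15.3 kcal/mol barrier in electronic energy above the separated molecules at B3LYP-D3(BJ)/def2-TZVP//B3LYP-D3(BJ)/def2-SVP in the gas phase. Against the starting level, going from B3LYP-D3(BJ)/def2-SVP to B3LYP-D3(BJ)/def2-TZVP//B3LYP-D3(BJ)/def2-SVP, in electronic energy in the gas phase, raises the barrier, counted from the separated molecules, by 3.9 kcal/mol. For the whole reaction I find a -33.8 kcal/mol reaction energy in electronic energy between the separate, relaxed molecules of the two sides at B3LYP-D3(BJ)/def2-TZVP//B3LYP-D3(BJ)/def2-SVP in the gas phase.

Then the third level. Here the saddle point stands at a 16.5 kcal/mol barrier in electronic energy above the separated molecules at M06-2X/def2-TZVP//B3LYP-D3(BJ)/def2-SVP in the gas phase. The reaction comes out with a -41.9 kcal/mol reaction energy in electronic energy between the separate, relaxed molecules of the two sides at M06-2X/def2-TZVP//B3LYP-D3(BJ)/def2-SVP in the gas phase. Set beside the geometry's own level, going from B3LYP-D3(BJ)/def2-SVP to M06-2X/def2-TZVP//B3LYP-D3(BJ)/def2-SVP, in electronic energy in the gas phase, raises the barrier, counted from the separated molecules, by 5.1 kcal/mol.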